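What does the barrier of this step come to in two kinds of calculation, and what do I allow for on a next step of its kind?

Let us begin with what is drawn, in `[H]/N=C1/C[O:6][CH2:3][O:4]1>>[H][H].[H]/N=C1/C[O+:6]=[C-:3][O:4]1`. The reactant is a five-membered ring of three carbons and two oxygens. C3 is the ring carbon between O4 and O6, and it carries H3a and H3b. On its other side, O4 is joined to the ring carbon that bears the imine group, a double bond to a nitrogen with one hydrogen on it. On its other side, O6 is joined to the methylene group of the ring. No other group sits on the ring.

What is called its class here: steps of two public data sets, computed anew, whose bonds form, break and change in order between the same elements and in the same pattern as this one's.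

Now for the step itself. It takes H3a and H3b off C3 as one molecule. C3-H3a breaks, C3-H3b breaks and H3a-H3b forms, so one product is a hydrogen molecule, two hydrogen atoms bonded to each other and to nothing else. The other product keeps the five-membered ring and the imine group. Its C3 bears no hydrogen, and O4 and O6 are its only neighbours. O6-C3 rises to a double bond, and the drawing puts a positive formal charge on O6 and a negative formal charge on C3. C3-O4 is drawn as a single bond on each side of the reaction. At the saddle point, three of the five named atoms form a ring, and a bond that changes lies outside it.

The geometries come from B3LYP-D3(BJ)/def2-SVP; the barriers, electronic energies in the gas phase, count from the minimum at the reactant end of the path. This step's barrier is 83.3 kcal/mol at B3LYP/def2-SVP and 82.7 kcal/mol at B3LYP-D3(BJ)/def2-SVP: it moves by -0.6 kcal/mol. The 75 steps of its class computed alike show -0.7 kcal/mol in the median for that change, eight of ten between -0.9 kcal/mol and -0.5 kcal/mol: this step lies inside that span. The barrier at B3LYP/def2-SVP with the class's median added came within 0.2 kcal/mol of the barrier at B3LYP-D3(BJ)/def2-SVP in eight of ten or more of these steps: allow for as much on a next step of the class. This step's own sum, 82.6 kcal/mol, misses its barrier at B3LYP-D3(BJ)/def2-SVP by 0.1 kcal/mol: within the allowance; with nothing added the two barriers lie 0.6 kcal/mol apart; this step is one of the 75 steps counted.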